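`[CH:1]#[N+:3][NH-:2].C[C:4]#[C:6]c1ccc(Cl)cc1`

Five atoms make up the ring in which the bonds change: C1, N3 and N2 of `C#[N+][NH-]`, and C4 and C6 of `CC#Cc1ccc(Cl)cc1`. The whole step, with labels on the reacting atoms, reads `[CH:1]#[N+:3][NH-:2].C[C:4]#[C:6]c1ccc(Cl)cc1>>C[c:4]1[nH:2][n:3][cH:1][c:6]1-c1ccc(Cl)cc1`. The step drawn here, read from left to right, is a 1,3-dipolar cycloaddition of a nitrile imine to an alkyne. In the nitrile imine, C1 carries a hydrogen and is triply bonded to N3, which bears the positive formal charge. N2 is joined to N3, carries a hydrogen and bears the negative formal charge. In the alkyne, the triple bond joins C4, which carries the methyl group, to C6, which carries the chlorophenyl group. Two bonds form: C1-C6 joins the carbon end of the nitrile imine to the aryl-bearing carbon of the alkyne, and N2-C4 joins its nitrogen end to the methyl-bearing carbon. Read around the ring, the atoms run C1, N3, N2, C4, C6 and back to C1. The product `C[c:4]1[nH:2][n:3][cH:1][c:6]1-c1ccc(Cl)cc1` holds a five-membered ring and carries no formal charges. C1-N3, N3-N2 and C6-C4 remain as links of that ring. No hydrogen changes its atom between the two sides: C1 and N2 each carry one on both. The methyl group and the chlorophenyl ring are drawn alike on both sides.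

The computed path is the next matter. The level is B3LYP-D3(BJ)/def2-SVP in the gas phase, the energies are given in electronic energy and a barrier is counted from the complex of the two partners, unless something else is named. Bond orders are Wiberg bond orders in the IAO basis. The path has a single stage. The atoms to look at are the pairs C1, C6 and N2, C4: the point at 1% of the stretch of the path in which the bonds change has an electronic energy at B3LYP-D3(BJ)/def2-SVP in the gas phase of 11.3 kcal/mol above the complex of the two partners, with 2.59 Å for C1-C6 (bond order 0.07), 2.62 Å for N2-C4 (0.07).

Where does the transition state lie? The transition state lies at 22% of the stretch of the path in which the bonds change. How high is the barrier at that saddle point? The calculation gives a barrier that comes to 14.6 kcal/mol above the complex of the two partners, in electronic energy at B3LYP-D3(BJ)/def2-SVP in the gas phase. Beside it stands a barrier that comes to 15.4 kcal/mol above the complex of the two partners, in electronic energy at ωB97M-V/def2-TZVP//B3LYP-D3(BJ)/def2-SVP in the gas phase. How far have the bond changes come at the transition state? Judged by how far the bond changes have come at the transition state, 16% on average (under 40% early, over 60% late), the transition state is early; the per cent of the stretch says where it lies on the way, which is another measure.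

The bonds to look at are then C1-C6 and N2-C4: the point at 75% of the stretch of the path in which the bonds change has an electronic energy at B3LYP-D3(BJ)/def2-SVP in the gas phase of 42.0 kcal/mol below the complex of the two partners, with 1.61 Å for C1-C6 (bond order 1.02), 1.83 Å for N2-C4 (0.88). From the point at 75% of that stretch the energy has 58.5 kcal/mol yet to fall to the minimum at the product end of the path. The step as a whole has a reaction energy that comes to -100.5 kcal/mol between the minima at the two ends of the path, in electronic energy at B3LYP-D3(BJ)/def2-SVP in the gas phase.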